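Start with what you can read off the drawing. The diene `[CH2:1]=[CH:9][C:5](=[CH2:3])F` carries a fluorine on C5, and its two methylene ends are C1 and C3. The aldehyde `CN(C)C(=O)C[CH:2]=[O:8]` has its carbonyl carbon C2 joined to a methylene, and that methylene bears a dimethylcarbamoyl group. In `O=CCc1cccnc1` the same methylene bears a 3-pyridyl ring.

What happens to these molecules? Here is the first reaction as drawn: `F[C:5]([CH:9]=[CH2:1])=[CH2:3].CN(C)C(=O)C[CH:2]=[O:8]>>CN(C)C(=O)C[C@@H:2]1[CH2:1][CH:9]=[C:5](F)[CH2:3][O:8]1`. Two bonds form, C1-C2 and C3-O8. C2-O8, C1-C9 and C5-C3 each drop to a single bond, and C9-C5 rises to a double bond. The varied group stands on the methylene next to C2, one atom away from any atom that gains a bond.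

What should that change do? The forecaster reasoned that the barrier would depend mainly on how electrophilic C2 is. It thought the 3-pyridyl ring would pull on C2 only weakly through the methylene. It thought the dimethylcarbamoyl group would pull harder, with its amide carbonyl right on that methylene. That pull should make C2 more electrophilic and bring the orbitals of the two partners closer in energy. The forecaster expected the dimethylcarbamoyl member to have the lower barrier, and it guessed a size for the gap.

Unless something else is named, an energy here is an electronic energy at ωB97M-V/def2-TZVP on geometries from B3LYP-D3(BJ)/def2-SVP in the gas phase and a barrier is counted from the separated molecules. The blind forecast that the dimethylcarbamoyl member would have the lower barrier holds: the barrier in electronic energy above the separated molecules at ωB97M-V/def2-TZVP//B3LYP-D3(BJ)/def2-SVP in the gas phase for the dimethylcarbamoyl member, 26.5 kcal/mol, is lower than that for the 3-pyridyl member, 27.8 kcal/mol. On the size of the gap, the blind forecast of 1.5 kcal/mol for the gap by which the dimethylcarbamoyl member would lie below the other, both barriers taken in electronic energy above the separated molecules at ωB97M-V/def2-TZVP//B3LYP-D3(BJ)/def2-SVP in the gas phase, came out 0.2 kcal/mol too large, which counts as a hit. Read across the pair, the barrier in electronic energy above the separated molecules at ωB97M-V/def2-TZVP//B3LYP-D3(BJ)/def2-SVP in the gas phase of the 3-pyridyl member lies 1.3 kcal/mol above that of the dimethylcarbamoyl member.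

Which bonds should you look at in each transition state? Take C1-C2, the new bond at C2, and then C3-O8. Bond orders are Wiberg bond orders in the IAO basis, at B3LYP-D3(BJ)/def2-SVP. The two members are about the same in the C1-C2 distance, the C3-O8 distance, the share of its change in bond order that C1-C2 has made and the share of its change in bond order that C3-O8 has made, all at the transition state. And the position along the path? The transition state is central in both members.

Where does the step end? The products are `CN(C)C(=O)C[C@@H]1CC=C(F)CO1` and `FC1=CC[C@@H](Cc2cccnc2)OC1`, and the reaction energy in electronic energy between the separate, relaxed molecules of the two sides at ωB97M-V/def2-TZVP//B3LYP-D3(BJ)/def2-SVP in the gas phase for the dimethylcarbamoyl member, -26.8 kcal/mol, and that for the 3-pyridyl member, -27.4 kcal/mol, are about the same.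

How much of the barrier gap hangs on the level? The barrier in electronic energy above the separated molecules at B3LYP-D3(BJ)/def2-SVP in the gas phase for the 3-pyridyl member, 21.8 kcal/mol, is higher than that for the dimethylcarbamoyl member, 19.8 kcal/mol.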